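Groups first, as drawn in `C[B:7](C)[CH2:6]/[CH:1]=[CH:3]/c1ccc(C#N)cc1>>C[B:7](C)[C@@H:3](c1ccc(C#N)cc1)[CH:1]=[CH2:6]`: boron B7 carries two methyl groups and sits on the methylene carbon C6, which gives it three carbon neighbours. C6 is joined to C1, and C1 is double-bonded to C3. C3 carries one hydrogen and a benzene ring, and that ring has a cyano group para to the point where it joins C3. The double bond is drawn trans, with C6 and the ring on opposite sides. As drawn, from left to right, this step is a 1,3-borotropic shift of an allylboron compound.

Product side: the molecule is an isomer of the reactant, and neither one has a formal charge. The new bond is B7-C3, and B7-C6 breaks. C6-C1 rises to a double bond and C1-C3 drops to a single bond. C6 ends up as a terminal methylene carbon, with C1 and C6 forming a vinyl group on C3. In the product, C3 holds four different groups: hydrogen, boron, the cyano-substituted ring and that vinyl group. It is drawn as a stereocentre with one specified configuration, whereas the reactant has no stereocentre at all.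

Each reaction energy is taken between the reactant and the product, each at its lowest located minimum; only the level of the energy changes: the geometries are those of B3LYP-D3(BJ)/def2-SVP; electronic energies in the gas phase are used throughout. This step's reaction energy is 8.8 kcal/mol at B3LYP/def2-SVP and 5.9 kcal/mol at B3LYP-D3(BJ)/def2-SVP, a shift of -2.9 kcal/mol. In this class, with 211 steps counted, the shift has its median at -1.9 kcal/mol; -2.9 kcal/mol to -0.8 kcal/mol holds eight of ten; this step, one of those counted, lies at the lower end of that span. With a further step of this class in hand, the estimate of the reaction energy at B3LYP-D3(BJ)/def2-SVP is the value at B3LYP/def2-SVP less 1.9 kcal/mol, allowing 1.1 kcal/mol, as far as that span reaches from the median; such a margin covers the move from one level to the other and says nothing of the error left at the second. Applied to this step, the rule turns 8.8 kcal/mol into 6.9 kcal/mol (less 1.9 kcal/mol); the calculation at B3LYP-D3(BJ)/def2-SVP has 5.9 kcal/mol; 1.0 kcal/mol apart, inside the margin.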